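`CC[C:8](=[O:2])/[CH:9]=[C:1](/C)[O:5][C:4](=O)C1OCCO1>>CC/[C:8]([O:2][C:4](=O)C1OCCO1)=[CH:9]/[C:1](C)=[O:5]`

`CC[C:8](=[O:2])/[CH:9]=[C:1](/C)[O:5][C:4](=O)c1ccc(Cl)cc1>>CC/[C:8]([O:2][C:4](=O)c1ccc(Cl)cc1)=[CH:9]/[C:1](C)=[O:5]`

Read from left to right, both reactions drawn here are of one class: each is a 1,5-shift of an acyl group between the two oxygens of an enol ester of a 1,3-dicarbonyl compound.

What stays the same in the 1,3-dioxolan-2-yl member and the 4-chlorophenyl member: the enol ester skeleton and every reacting atom. C8 is a ketone carbon carrying an ethyl group, and O2 is its carbonyl oxygen. C8 is bonded to C9, a CH carbon, and C9 is double-bonded to C1. C1 carries a methyl group and O5. O5 is the ester oxygen, bonded to the acyl carbon C4, which keeps its own carbonyl oxygen from start to finish.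

O2-C4 forms and O5-C4 breaks, so the acyl group passes from O5 to O2. In the same step C8-C9 rises to a double bond, C1-O5 rises to a double bond, O2-C8 drops to a single bond and C9-C1 drops to a single bond.

The one changed group sits directly on C4, the atom that gains a bond to one oxygen and loses its bond to the other. In the 1,3-dioxolan-2-yl member, that group is a saturated ring of five atoms, three carbons and two oxygens, attached through the carbon between the two oxygens. In the 4-chlorophenyl member, it is a benzene ring with chlorine para to the point of attachment.

Each product is again an enol ester: the acyl group is on O2, C8 still carries the ethyl group, and C1 is now a methyl ketone carbon with O5 as its carbonyl oxygen.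

The numbers compared are electronic energies at B3LYP-D3(BJ)/def2-SVP; the geometries come from the gas phase for both media; a barrier means, for both members, the height above the reactant at its lowest located minimum; no lower barrier is named where the two lie within 1.0 kcal/mol.

The 1,3-dioxolan-2-yl member comes to a barrier of 11.4 kcal/mol in the gas phase, the 4-chlorophenyl member to one of 15.4 kcal/mol; the gap is 4.0 kcal/mol, and the lower barrier is the 1,3-dioxolan-2-yl member's.

The barriers in a conductor-like polarizable continuum model of toluene are 11.2 kcal/mol for the 1,3-dioxolan-2-yl member and 15.4 kcal/mol for the 4-chlorophenyl member; between the two lies a gap of 4.2 kcal/mol, the 1,3-dioxolan-2-yl member being the lower.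

From the gas phase to the conductor-like model of toluene the 1,3-dioxolan-2-yl member's barrier moves by -0.2 kcal/mol and the 4-chlorophenyl member's by 0.0 kcal/mol; the gap, the 4-chlorophenyl member's barrier less the 1,3-dioxolan-2-yl member's, goes from +4.0 kcal/mol to +4.2 kcal/mol: a move of 0.2 kcal/mol.

For the 311 pairs counted in this class, which 235 reactions make up, the median size of a barrier's move is 0.3 kcal/mol, that of a gap's move 0.2 kcal/mol; 0.5 kcal/mol or less holds for eight of ten gaps; among the 175 pairs with a called gap in the gas phase the order is the same in the conductor-like model of toluene for 158, the other way round for none and too close to call for 17; this pair is one of those counted.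

With a further pair of the class in view, the gap in the conductor-like model of toluene is usually found within 0.5 kcal/mol of the gap in the gas phase; a single barrier moves further, though by less than twice as much: 0.3 kcal/mol in the median against 0.2 kcal/mol; the 0.5 kcal/mol comes from the spread of the gaps' moves and holds nothing of the error of the continuum model.

For this pair the gap's move is 0.2 kcal/mol: within the 0.5 kcal/mol of eight in ten; the order of the two holds, with the 1,3-dioxolan-2-yl member the lower in the gas phase as in the conductor-like model of toluene.

How often such an estimate holds was counted on some computed cases of the class; for further cases it may hold less often.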